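How high is the barrier of this azide and alkyne step, and how much does that number depend on the way it is computed?

Look first at the groups on the reacting atoms in `CC[N:4]=[N+:2]=[N-:1].CN(C)[C:8]#[C:9]C>>CC[n:4]1[n:2][n:1][c:8](N(C)C)[c:9]1C`. As drawn, from left to right, this step is a 1,3-dipolar cycloaddition of an azide to an alkyne. The azide is a chain of three nitrogen atoms. An ethyl group sits on N4 at one end, N2 in the middle carries a formal positive charge, and N1 at the other end carries a formal negative charge and bears no carbon group. In the alkyne, a triple bond joins C8 and C9; C8 bears a dimethylamino group and C9 a methyl group. Two bonds form: N4-C9 links the ethyl-bearing nitrogen to the methyl-bearing carbon, and N1-C8 links the end nitrogen to the carbon with the dimethylamino group. N4-N2 and N2-N1, drawn double in the azide, and C9-C8, drawn triple in the alkyne, become bonds of a new ring. That ring of five atoms makes the product `CC[n:4]1[n:2][n:1][c:8](N(C)C)[c:9]1C` a triazole, with no formal charge left on N2 or N1.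

Barriers from the complex of the two partners, in electronic energy, in the gas phase, on geometries optimised at B3LYP-D3(BJ)/def2-SVP. At B3LYP-D3(BJ)/def2-SVP this step's barrier is 24.0 kcal/mol, at ωB97M-V/def2-TZVP 27.9 kcal/mol: a move by +3.9 kcal/mol. Eight of ten of the 93 steps of its class computed alike show a move between +3.0 kcal/mol and +5.0 kcal/mol, with a median of +3.9 kcal/mol: this step lies inside that span. For a next step of this class computed alike, add the class's median to its barrier at B3LYP-D3(BJ)/def2-SVP and allow 1.1 kcal/mol either way for the barrier at ωB97M-V/def2-TZVP: for eight of ten or more of the counted steps the allowance was enough. Taken as it is, this step's barrier at B3LYP-D3(BJ)/def2-SVP misses the one at ωB97M-V/def2-TZVP by 3.9 kcal/mol; once the median is added the distance is 0.0 kcal/mol (the sum: 27.9 kcal/mol): within the allowance. This step belongs to the 93 steps counted.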